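`[n:9]1([c:5]2c(ccc(C)[cH:4]2)c([cH:8]1)C1CCN(CCN2C(N(CC2)C(C)C)=O)CC1)-[c:7]1[c:2](ccc[cH:10]1)[F:6]`

Across this step every bond stays in place, and the indole, its methyl group, the piperidine on the carbon beside C8, and the ethyl chain out to the cyclic urea with its isopropyl group all stay as drawn: `[n:9]1([c:5]2c(ccc(C)[cH:4]2)c([cH:8]1)C1CCN(CCN2C(N(CC2)C(C)C)=O)CC1)-[c:7]1[c:2](ccc[cH:10]1)[F:6]`. The fluorophenyl ring is what moves, turning about N9-C7, the bond from the indole nitrogen to the ring's ipso carbon. What happens here is a biaryl-type turn through the plane. Of the four atoms beside the axis, C2 bears a fluorine, C10 bears a hydrogen, C5 belongs to a fused ring and C8 bears a hydrogen. The neural network potential OrbMol v2 produced both energies and geometries.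

The forecaster read the geometry off the drawing alone. The nitrogen's lone pair, the forecaster reasoned, was already committed to the indole aromatic system, so overlap with the aryl ring offered only a weak pull towards flatness and sterics had to decide. In the flat form H10 on C10 pressed against H4, the peri hydrogen beside C5, and this looked the tighter contact, as the six-membered ring's hydrogen projects towards the aryl group. On the other edge F6 faced H8, which the five-membered ring splays away, leaving a more open contact with some electrostatic relief from the polarised bond, though fluorine was still larger than hydrogen. This flat form kept fluorine away from the peri hydrogen and looked the better arrangement, yet its clashes were only partly repaid by regained conjugation. The forecaster therefore pictured a start twisted somewhat beyond the plain phenyl case and a barrier of modest height, a little above that of phenylindole, with the distant piperidine and urea chain playing no real part.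

The calculation then gave its answer, beginning with the shape of the path. At the transition state C5 faces C10 and C8 faces C2. At the saddle point the twist of one ring against the other comes to 7°; it is about 50° in the first minimum and about 50° in the second minimum. For the twist at the start the forecast stood at 55°, about 5° too wide. At the transition state the torsion angle C5-N9-C7-C2 comes to -169°. Where C5 passes C10, the nearest approach is H4···H10 at 1.68 Å. On the edge where C8 faces C2, the closest contact at the transition state is H8···F6 at 1.97 Å. The angle C8-N9-C7 passes from 125° through 123° at the saddle to 125°. N9-C7 stays at 1.41 Å throughout. The potential was fitted to ωB97M-V in def2-TZVPD.

Now for the energies of that same turn. Barriers count from the first minimum, in gas-phase electronic energy, if nothing else is said. The turn passes through a saddle point 8.3 kcal/mol above the start in electronic energy, and the full path carries a free energy barrier of 9.0 kcal/mol at 298 K (low modes after Grimme). The path began from one starting conformer. For the barrier in electronic energy the guess was 5.0 kcal/mol, 3.3 kcal/mol too low. The end minus the start is 0.8 kcal/mol in electronic energy, too little to call one the lower. In free energy at 298 K the end lies at 0.5 kcal/mol against the start. A second flat form, C5 beside C2, was left out.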